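On the diazo compound `CN(C)C(=O)[CH:5]=[N+:2]=[N-:1]` a dimethylamide group sits on C5, the carbon that also holds N2. On the alkyne `c1coc([C:7]#[CH:8])n1` an oxazol-2-yl group sits on C7, and C8 carries a hydrogen. The second alkyne, `FC(F)[C:7]#[CH:8]`, has a difluoromethyl group on C7 in its place, and nothing else differs. The drawn reaction, `CN(C)C(=O)[CH:5]=[N+:2]=[N-:1].c1coc([C:7]#[CH:8])n1>>CN(C)C(=O)[C@@H:5]1[N:2]=[N:1][C:7](c2ncco2)=[CH:8]1`, forms two bonds, C5-C8 and N1-C7, and closes a ring of five atoms. The varied group thus stands on an atom that takes a new bond.

What should such a change do? The forecaster reasoned that the diazo compound would push electron density into the alkyne. It thought the barrier would depend on how well the alkyne accepts that density and how well the group on C7 carries the charge collecting there. The difluoromethyl group was expected to pull inductively through its two fluorines and to offer no conjugation with the triple bond. The oxazol-2-yl ring should conjugate with the alkyne, and it should spread the charge over its carbon-nitrogen double bond. The forecaster concluded that the oxazol-2-yl member would have the lower barrier by a stated gap.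

Unless something else is named, an energy here is an electronic energy at ωB97M-V/def2-TZVP on geometries from B3LYP-D3(BJ)/def2-SVP in the gas phase, and a barrier is counted from the separated molecules. On the order of the two members, the blind forecast that the oxazol-2-yl member would have the lower barrier does not hold: the barrier in electronic energy above the separated molecules at ωB97M-V/def2-TZVP//B3LYP-D3(BJ)/def2-SVP in the gas phase for the difluoromethyl member, 17.1 kcal/mol, is lower than that for the oxazol-2-yl member, 18.4 kcal/mol. In the calculation, the barrier in electronic energy above the separated molecules at ωB97M-V/def2-TZVP//B3LYP-D3(BJ)/def2-SVP in the gas phase of the difluoromethyl member lies 1.3 kcal/mol below that of the oxazol-2-yl member. The blind forecast of 2.0 kcal/mol for the gap by which the oxazol-2-yl member would lie below the other, both barriers taken in electronic energy above the separated molecules at ωB97M-V/def2-TZVP//B3LYP-D3(BJ)/def2-SVP in the gas phase, came out 3.3 kcal/mol too large.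

What do the two transition states look like? Charges are IAO charges and bond orders are Wiberg bond orders in the IAO basis, at B3LYP-D3(BJ)/def2-SVP. The group that differs stands on C7. The bond to ask about next is N1-C7. N1-C7 at the transition state of the difluoromethyl member, 2.36 Å, is shorter than that bond at the transition state of the oxazol-2-yl member, 2.50 Å.

The other forming bond runs from C5 to C8, and there C5-C8 at the transition state of the oxazol-2-yl member, 2.10 Å, is shorter than that bond at the transition state of the difluoromethyl member, 2.18 Å. Within the oxazol-2-yl member, C5-C8 is further along than N1-C7 at the transition state of the oxazol-2-yl member. As for the place on the path, the transition state is early in both members.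

Which charges differ? On C7 itself, the charge on C7 at the transition state of the oxazol-2-yl member, -0.09 e, is more positive than that at the transition state of the difluoromethyl member, -0.12 e. For the remaining atoms, the two members are about the same in the charge on C5, the charge on N1 and the charge on C8, all at the transition state.

Where does the step end? For the two ring products, the reaction energy in electronic energy between the separate, relaxed molecules of the two sides at ωB97M-V/def2-TZVP//B3LYP-D3(BJ)/def2-SVP in the gas phase for the oxazol-2-yl member, -52.6 kcal/mol, and that for the difluoromethyl member, -53.6 kcal/mol, are about the same. A second comparison of barriers uses the same structures, and there the barrier in electronic energy above the separated molecules at B3LYP-D3(BJ)/def2-SVP in the gas phase for the difluoromethyl member, 11.9 kcal/mol, is lower than that for the oxazol-2-yl member, 13.2 kcal/mol.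

Does the N1-C7 distance at the transition state go along with the barrier in this pair?

In this pair the lower barrier in electronic energy above the separated molecules at ωB97M-V/def2-TZVP//B3LYP-D3(BJ)/def2-SVP in the gas phase goes with the shorter N1-C7 distance at the transition state.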